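Seeing `CC(=O)[C:5]1=[CH:1][CH:2]=[CH:9][C:3](C)(C)[S:6]1>>CC(=O)[C:5](/[CH:1]=[CH:2]\[CH:9]=[C:3](C)C)=[S:6]`, the forecaster pictured a cyclic delocalized transition state that would keep the breaking bond stretched but not yet gone.

As drawn, from left to right, this step is a six-electron ring opening of a 2H-thiopyran, in which the bond from sulfur to the saturated ring carbon breaks, to an open-chain thiocarbonyl compound with a cis middle double bond.

What can be read from the drawing? The ring holds six atoms: S6, C5, C1, C2, C9 and C3. C5 bears the acetyl group and C3 bears two methyl groups. The ring has two carbon-carbon double bonds, C1-C5 and C9-C2. Across the arrow, S6-C3 breaks, S6-C5, C3-C9 and C2-C1 rise to double bonds, and C9-C2 and C1-C5 drop to single bonds. The acetyl group and both methyl groups stay where they are.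

How high should the climb be? The forecaster reasoned that the two methyl groups on C3 would push the barrier down. They should support the partial positive and radical-like character expected on C3 as the bond to sulfur lengthens. The acetyl group on C5 should lower the transition state somewhat through its conjugation. Against these, the forecaster argued that the π part of the new carbon-sulfur double bond would be weak next to the single bond of the ring, so the open chain should lie above the ring. The forecaster judged the barrier from these opposing pulls.

Where on the path should the transition state stand? The forecaster reasoned that the weak double bond would shift it somewhat toward the product side. The forecaster thought that the cyclic character would keep it near the middle. The forecaster concluded that the transition state would be central.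

How far should S6-C3 stretch? The forecaster reasoned from the extent it assumed for a bond to a heavier atom in a cyclic transition structure.

Energies come first. Unless the sentence names something else, read every energy as electronic energy at ωB97M-V/def2-TZVP on geometries from B3LYP-D3(BJ)/def2-SVP in the gas phase and every barrier as measured from the minimum at the reactant end of the path. For this ring opening the calculation gives a barrier of 31.4 kcal/mol in electronic energy above the minimum at the reactant end of the path at ωB97M-V/def2-TZVP//B3LYP-D3(BJ)/def2-SVP in the gas phase. The blind forecast of 26.0 kcal/mol for the barrier in electronic energy above the minimum at the reactant end of the path at ωB97M-V/def2-TZVP//B3LYP-D3(BJ)/def2-SVP in the gas phase came out 5.4 kcal/mol too low.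

What separates the two ends? The computed profile holds a reaction energy of 25.4 kcal/mol in electronic energy between the minima at the two ends of the path at ωB97M-V/def2-TZVP//B3LYP-D3(BJ)/def2-SVP in the gas phase.

What shape has the path? The path runs in one stage.

Next comes the breaking bond. The optimised structures have S6-C3 measuring 1.86 Å at the reactant end of the path, and then S6-C3 measuring 2.65 Å at the transition state. The forecast of 2.40 Å for S6-C3 came out 0.25 Å too short.

What remains is the bonding at the top of the climb. The charges are IAO charges and the bond orders are of Wiberg's kind, in the IAO basis, at B3LYP-D3(BJ)/def2-SVP. S6-C3 stands at 75% of its change in bond order at the transition state, with an S6-C3 bond order of 0.27. Among the remaining bonds of the ring, the transition state has an S6-C5 bond order of 1.47, a C3-C9 bond order of 1.46 and a C2-C1 bond order of 1.44. Beside them stand a C9-C2 bond order of 1.37 and a C1-C5 bond order of 1.35. The blind forecast that the transition state would be central does not hold: this is a late transition state.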